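`C/[CH:4]=[CH:1]/[C:6]#[C:8][NH2:3]`

One new bond has to be made, C4-C6, and no bond is broken outright. In `C/[CH:4]=[CH:1]/[C:6]#[C:8][NH2:3]` C4 is the alkene carbon that carries the methyl group, C1 is its partner in the double bond, and C6 is the alkyne carbon attached to C1. C4 and C6 are therefore both neighbours of C1, so joining them closes a ring of three carbons.

What happens to the bonds around that ring? C1-C4 drops to a single bond. C1-C6 rises to a double bond. Outside the ring, C8-C6 drops to a single bond and N3-C8 rises to a double bond. The product is `C[CH:4]1[C:6]([C-:8]=[NH2+:3])=[CH:1]1`, drawn with a negative formal charge on C8 and a positive one on N3. At the saddle point the reacting atoms form a ring of three atoms.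

Where do the structures come from? The saddle point and the minima on both sides of it were optimised at B3LYP-D3(BJ)/def2-SVP. Every other level named below is a single point on those structures.

How is the energy counted? The convention comes next: barriers are counted from the minimum at the reactant end of the path; unless something else is named they are given in electronic energy, in the gas phase, at B3LYP-D3(BJ)/def2-SVP.

How much does the barrier of this step move when the level changes, and in which direction? Does the dispersion term matter for a molecule of this size? These questions are taken one level at a time.

The dispersion term comes up at once, with the same basis set kept: at B3LYP-D3(BJ)/def2-SVP, in electronic energy, the D3(BJ) dispersion term moves the barrier, counted from the minimum at the reactant end of the path, by 0.5 kcal/mol, which counts as about the same.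

What does the next level do? The calculation gives a clear direction: in electronic energy in the gas phase, the change from B3LYP-D3(BJ)/def2-SVP to M06-2X/def2-TZVP//B3LYP-D3(BJ)/def2-SVP raises the barrier, counted from the minimum at the reactant end of the path, by 3.2 kcal/mol.

And the remaining level? Here too the direction is stated by the calculation: in electronic energy in the gas phase, the change from B3LYP-D3(BJ)/def2-SVP to ωB97M-V/def2-TZVP//B3LYP-D3(BJ)/def2-SVP raises the barrier, counted from the minimum at the reactant end of the path, by 1.6 kcal/mol.

How high, then, is the barrier itself at each of these levels? According to the calculation, keeping the structures of the saddle point and of the minima on both sides as B3LYP-D3(BJ)/def2-SVP gave them, the barrier in electronic energy above the minimum at the reactant end of the path in the gas phase is 51.4 kcal/mol at B3LYP-D3(BJ)/def2-SVP, 51.9 kcal/mol at B3LYP/def2-SVP, 54.6 kcal/mol at M06-2X/def2-TZVP and 53.0 kcal/mol at ωB97M-V/def2-TZVP.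

Where does the product minimum lie relative to the reactant minimum? At the geometry's own level the calculation gives a reaction energy of 43.3 kcal/mol in electronic energy between the minima at the two ends of the path at B3LYP-D3(BJ)/def2-SVP in the gas phase. With the dispersion term left out it gives a reaction energy of 44.0 kcal/mol in electronic energy between the minima at the two ends of the path at B3LYP/def2-SVP//B3LYP-D3(BJ)/def2-SVP in the gas phase. The next level yields a reaction energy of 43.3 kcal/mol in electronic energy between the minima at the two ends of the path at M06-2X/def2-TZVP//B3LYP-D3(BJ)/def2-SVP in the gas phase. The remaining level yields a reaction energy of 41.9 kcal/mol in electronic energy between the minima at the two ends of the path at ωB97M-V/def2-TZVP//B3LYP-D3(BJ)/def2-SVP in the gas phase.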